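Notes for later, two reactions to keep apart. The isopropyl member: `CC(C)[C:5]#[N+:7][O-:3].COC[CH:8]=[CH2:6]>>COC[C@@H:8]1[C:5](C(C)C)=[N:7][O:3][CH2:6]1` The trifluoromethyl member: `FC(F)(F)[C:5]#[N+:7][O-:3].COC[CH:8]=[CH2:6]>>COC[C@H:8]1[C:5](C(F)(F)F)=[N:7][O:3][CH2:6]1`

Taken from left to right as drawn, the one reaction is a 1,3-dipolar cycloaddition of a nitrile oxide to an alkene and so is the other.

One change separates the two structures: the group on C5 is isopropyl in the isopropyl member and trifluoromethyl in the trifluoromethyl member. Left-hand side, in both: two molecules. One is the nitrile oxide, a chain of C5, N7 and O3 with a triple bond C5-N7, a positive formal charge on N7 and a negative one on O3. The other is the alkene with its double bond C8-C6, C6 a terminal methylene and C8 carrying a methoxymethyl group. Right-hand side, in both: one molecule, with no formal charges. It has two bonds that the left-hand side lacks, C5-C8 and O3-C6. These close a five-membered ring of C5, N7, O3, C6 and C8. Gone are the triple bond and the double bond of the left-hand side: C5-N7 stands as a double bond in the ring, and C8-C6 drops to a single bond. The changed group sits directly on C5, an atom whose bonds change, on each side. On the right-hand side C5 is a ring atom and the group stands outside the ring.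

Right-hand side less left-hand side, taken between the separate, relaxed molecules of the two sides: that is either member's reaction energy; lower means more negative or less positive, and a lower member is named only where the two differ by more than 1.0 kcal/mol; the level B3LYP-D3(BJ)/def2-SVP and electronic energy are common to the four reaction energies; the structures of reactants and products were optimised once, in the gas phase, and both media use them. Taken in the gas phase, the reaction energy is -44.1 kcal/mol in the isopropyl member's case and -50.9 kcal/mol in the trifluoromethyl member's; the difference comes to 6.8 kcal/mol, and the lower value belongs to the trifluoromethyl member. The isopropyl member's reaction energy in a conductor-like polarizable continuum model of toluene amounts to -43.7 kcal/mol, the trifluoromethyl member's to -51.5 kcal/mol: a difference of 7.8 kcal/mol, and the trifluoromethyl member lies lower. On paper, the trifluoromethyl member's reaction forwards and the isopropyl member's backwards add up to an exchange, whose energy is the trifluoromethyl member's reaction energy less the isopropyl member's. The step from the gas phase to the conductor-like model of toluene changes the reaction energy of the isopropyl member by +0.4 kcal/mol and that of the trifluoromethyl member by -0.6 kcal/mol; with its sign, the difference is -6.8 kcal/mol before and -7.8 kcal/mol after the change, 1.0 kcal/mol apart. From 961 reactions of this class 865 pairs were formed and counted: the median sizes are 0.4 kcal/mol for the shift of a reaction energy and 0.3 kcal/mol for the change of a difference; in eight pairs out of ten the change stays at 0.7 kcal/mol or less; for the 624 pairs that can be ranked in the gas phase, the ranking in the conductor-like model of toluene is the same in 589, reversed in none and too close to call in 35; this pair is part of that count. In the case of one more pair from this class, the difference in the gas phase is kept as the estimate in the conductor-like model of toluene, with 0.7 kcal/mol either way covering eight cases out of ten; the ranking is kept in 589 of 624 ranked pairs; one reaction energy alone shifts by 0.4 kcal/mol in the median, more than the 0.3 kcal/mol of a difference but short of double; the counts compare one setting with the other and give no verdict on the continuum model. In this pair the difference changes by 1.0 kcal/mol, outside the rule's 0.7 kcal/mol; the trifluoromethyl member stays the lower member, in the gas phase and in the conductor-like model of toluene.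

How often such an estimate holds was counted on some computed cases of the class; for further cases it may hold less often.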